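In `C[n:3]1[n:2][n:5][c:9](-c2ccc(C(F)F)o2)[n:1]1>>C[N-:3][N+:1]#[C:9]c1ccc(C(F)F)o1.[N:2]#[N:5]`, the bonds that have to be broken are C9-N5 and N3-N2, and no bond forms between atoms that stand apart in the reactant. The step drawn here, read from left to right, is a loss of dinitrogen from a 2-substituted tetrazole to a nitrile imine. The reactant `C[n:3]1[n:2][n:5][c:9](-c2ccc(C(F)F)o2)[n:1]1` holds a five-membered ring of four nitrogens and one carbon: N3 is bonded to N2 and N1, N2 to N5, N5 to C9, and C9 to N1. It carries no formal charge on any atom. N3 bears a methyl group. C9 bears a furan ring, joined through a furan carbon next to the ring oxygen, and the other carbon next to that oxygen bears a difluoromethyl group. C9-N5 and N3-N2 are the two links that tie N2 and N5 to the rest of the ring. The product side holds two molecules. One is dinitrogen, `[N:2]#[N:5]`, made of N2 and N5, with N2-N5 drawn as a triple bond. The other is the open-chain nitrile imine `C[N-:3][N+:1]#[C:9]c1ccc(C(F)F)o1`, in which N3 is bonded to N1 and N1 to C9. C9-N1 is drawn there as a triple bond, N1 has a formal positive charge, and N3 has a formal negative charge. Each reaction energy is taken between the separate, relaxed molecules of the two sides; the two levels differ in how the energy is computed, not in the structures: the geometries are those of B3LYP-D3(BJ)/def2-SVP; all energies are electronic energies in the gas phase. This step's reaction energy is 22.5 kcal/mol at M06-2X/def2-TZVP and 25.6 kcal/mol at ωB97M-V/def2-TZVP: a shift of +3.1 kcal/mol. In this class, with 274 steps counted, the median shift is +3.6 kcal/mol and eight of ten fall between +3.0 kcal/mol and +5.4 kcal/mol; this step, one of those counted, lies inside that span. For a further step of this class, its reaction energy at M06-2X/def2-TZVP plus 3.6 kcal/mol stands for the one at ωB97M-V/def2-TZVP, give or take 1.8 kcal/mol, that span's farthest reach from its median; the margin tells how well the one level can stand in for the other in this class, not how accurate either is. Worked on this step, 22.5 kcal/mol plus 3.6 kcal/mol makes 26.1 kcal/mol; the value computed at ωB97M-V/def2-TZVP is 25.6 kcal/mol, a gap of 0.5 kcal/mol, inside the margin.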